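The bonds to be made and broken are carried by the labels of `C[CH:8](C)[S:3][S@@:5](c1ccc(Br)cc1)=[O:6]>>C[C:8](C)=[S:3].Brc1ccc([S:5][OH:6])cc1`. As drawn, from left to right, this step is a syn elimination of a thiosulfinate over five centres, giving a thiocarbonyl compound and a sulfenic acid. One bond forms, H8-O6, and two break, H8-C8 and S3-S5. In the reactant `C[CH:8](C)[S:3][S@:5](=[O:6])c1ccc(Br)cc1`, S3 is bonded to C8 and to S5. C8 bears two methyl groups and H8. S5 is a stereocentre as drawn, bearing S3, the doubly bonded O6 and a benzene ring with a bromine atom para to sulfur. C8 and O6 are the two ends of a chain of four atoms, with S3 and S5 between them. At the saddle point the reacting atoms H8, C8, S3, S5 and O6 form a ring of five atoms. Loss of S3-S5 separates the chain into two molecules. The thiocarbonyl compound `C[C:8](C)=[S:3]` holds C8 and S3. C8-S3 rises to a double bond, and S3 has no other neighbour. The sulfenic acid `[OH:6][S:5]c1ccc(Br)cc1` holds S5, O6 and H8. S5-O6 drops to a single bond, and O6 now bears the former H8 as a hydroxyl group. S5 now bears the aryl ring and O6 alone, and it is no longer a stereocentre. In the steps of this class one molecule passes through the saddle point; either barrier is a height above the reactant at its lowest located minimum; energies, harmonic frequencies and geometries are from B3LYP-D3(BJ)/def2-SVP, the gas ideal, 1 atm, 298.15 K. Zero-point energy, thermal enthalpy and entropy all change on the way up; the first two changes, and minus the temperature times the third, make the electronic barrier a free energy of activation. On this step a correction of -3.8 kcal/mol links the electronic barrier, 17.2 kcal/mol, to the barrier in free energy, 13.4 kcal/mol. 96 steps counted for the class: a median correction of -3.2 kcal/mol, four in five between -4.1 kcal/mol and -2.8 kcal/mol; this step's correction lies inside that range. The rule to carry over: electronic barrier less 3.2 kcal/mol gives the barrier in free energy, within 0.9 kcal/mol for at least four in five counted steps. Here: 14.0 kcal/mol with the median correction, 13.4 kcal/mol by the calculation: 0.6 kcal/mol apart, inside the margin. The def2-SVP basis is too small for the bonds of oxidised sulfur. With the geometries unchanged, a better level, ωB97M-V/def2-TZVP, gives this step an electronic barrier of 30.0 kcal/mol.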